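Let us start with the groups on the reacting atoms, all of which you can read off this drawing: `CC(=O)[C:5]#[N+:8][O-:1].C/[N:7]=[CH:6]/CCC#N>>CC(=O)[C:5]1=[N:8][O:1][C@H:6](CCC#N)[N:7]1C`. The step drawn here, read from left to right, is a 1,3-dipolar cycloaddition of a nitrile oxide to an imine.

Take the nitrile oxide, `CC(=O)[C:5]#[N+:8][O-:1]`. What does its carbon carry? C5 bears an acetyl group, and that is its one substituent. C5 is joined by a triple bond to N8, which has the formal plus charge, and N8 is joined to O1, which has the formal minus charge. So you have a chain of three reacting atoms, with C5 and O1 at its ends.

Now the imine, `C/[N:7]=[CH:6]/CCC#N`. What does N7 carry? A methyl group. And C6? One hydrogen and a chain of two methylene groups that ends in a cyano group. A double bond joins N7 and C6. The carbonyl of the acetyl group and the cyano group take part in none of the bond changes.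

Which bonds change, then? Two new bonds form, and each joins one end of the nitrile oxide to one atom of the imine. At one end, C5 meets N7 and the C5-N7 bond forms. At the other end, O1 meets C6 and the O1-C6 bond forms. In the same step, C5-N8 drops to a double bond and N7-C6 drops to a single bond.

What is new in the product, `CC(=O)[C:5]1=[N:8][O:1][C@H:6](CCC#N)[N:7]1C`? It has a five-membered ring of C5, N8, O1, C6 and N7, and it carries no formal charges. C5 keeps the acetyl group and N7 the methyl group, while C6, now a stereocentre, keeps its hydrogen and the cyano-bearing chain.

Counted from the separated molecules: electronic energies, gas phase, geometries from B3LYP-D3(BJ)/def2-SVP throughout. At B3LYP/def2-SVP this step's barrier is 13.2 kcal/mol, at B3LYP-D3(BJ)/def2-SVP 4.4 kcal/mol: a move by -8.8 kcal/mol. That move has a median of -7.6 kcal/mol in its class (50 steps computed alike) and runs from -9.2 kcal/mol to -5.6 kcal/mol in eight of ten: this step lies inside that span. In eight of ten or more of these steps the class's median, added to the barrier at B3LYP/def2-SVP, gave the barrier at B3LYP-D3(BJ)/def2-SVP to within 2.0 kcal/mol: on a next step of the class computed alike allow for that much. On this step itself 13.2 kcal/mol with the median added gives 5.6 kcal/mol, 1.2 kcal/mol from the 4.4 kcal/mol at B3LYP-D3(BJ)/def2-SVP: within that allowance; without the median added the miss is 8.8 kcal/mol; this step is itself among the 50 steps counted.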